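`C[c:7]1[n:4][cH:9][cH:2][n:8][n:5]1.C[C:11](C)=[CH2:10]>>C[C@:7]12[N:4]=[CH:9][C@H:2]([N:8]=[N:5]1)[CH2:10][C:11]2(C)C`

`C[c:7]1[n:4][cH:9][cH:2][n:8][n:5]1.CO[C:11](C)=[CH2:10]>>CO[C@@:11]1(C)[C@:7]2(C)[N:4]=[CH:9][C@@H:2]([N:8]=[N:5]2)[CH2:10]1`

One class holds both reactions shown: taken from left to right as drawn, either one is a Diels-Alder reaction of an azine with an alkene or allene.

The methyl member and the methoxy member share one azine on the left-hand side: a six-membered ring of C7, N4, C9, C2, N8 and N5, with a methyl group on C7. Its partner on that side is an alkene with a methylene end, C10, doubly bonded to C11, and C11 carries a methyl group in both reactions. The right-hand side of each reaction is one bicyclic molecule, in which the bridgeheads C7 and C2 are joined by three bridges of two atoms each: N4-C9, N5-N8 and C11-C10. In both reactions two bonds form, C7-C11 and C2-C10. C11-C10 drops to a single bond. Within the azine ring, N5-N8 and N4-C9 rise to double bonds, while C7-N5, C7-N4, N8-C2 and C9-C2 drop to single bonds. The one changed group is a substituent on C11: a methyl group in the methyl member, a methoxy group, bonded through its oxygen, in the methoxy member. On the left-hand side this group stands on C11, an atom of the alkene double bond; on the right-hand side it stands on C11, an atom of the new bond C7-C11.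

Reaction energies are ranked with their signs, the more negative being the lower, and not ranked at 1.0 kcal/mol or less apart; the four numbers rest on the structures optimised at B3LYP-D3(BJ)/def2-SVP; what is compared throughout is the electronic reaction energy in the gas phase; either member's reaction energy is a difference between the separate, relaxed molecules of the two sides: right-hand side less left-hand side.

The methyl member's reaction energy at B3LYP/def2-SVP amounts to -0.1 kcal/mol, the methoxy member's to 5.4 kcal/mol; the difference comes to 5.5 kcal/mol, and the lower value belongs to the methyl member.

For the reaction energy at B3LYP-D3(BJ)/def2-SVP the calculation returns -11.2 kcal/mol for the methyl member and -6.2 kcal/mol for the methoxy member; the two differ by 5.0 kcal/mol, with the methyl member the lower.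

The methoxy member's reaction energy less the methyl member's equals the energy of an exchange on paper, in which the methoxy member's reaction runs forwards and the methyl member's backwards.

On going from B3LYP/def2-SVP to B3LYP-D3(BJ)/def2-SVP the reaction energy of the methyl member shifts by -11.1 kcal/mol, the one of the methoxy member by -11.6 kcal/mol; the difference between the two changes by 0.5 kcal/mol, from +5.5 kcal/mol to +5.0 kcal/mol.

For this class the count runs over 319 pairs, which draw on 277 reactions: a pair's difference changes by a median of 1.0 kcal/mol, against 10.3 kcal/mol for a reaction energy alone, both as sizes; in eight pairs out of ten the change is 2.0 kcal/mol or less; ranking is possible at B3LYP/def2-SVP for 261 pairs: at B3LYP-D3(BJ)/def2-SVP the ranking comes out the same in 209, opposite in 1, too close to call in 51; the pairs counted for the class include this pair.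

On a further pair from this class, the difference at B3LYP/def2-SVP serves as the estimate at B3LYP-D3(BJ)/def2-SVP, to within 2.0 kcal/mol eight times out of ten; of the 261 ranked pairs the ranking survives in 209; one reaction energy alone shifts by 10.3 kcal/mol in the median, at least double the 1.0 kcal/mol of a difference; whether either level is right in itself, these counts do not say.

The rule, applied to this pair, misses by 0.5 kcal/mol, within the 2.0 kcal/mol allowed; the methyl member stays the lower member, at B3LYP/def2-SVP and at B3LYP-D3(BJ)/def2-SVP.

How often such an estimate holds was counted on some computed cases of the class; for further cases it may hold less often.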